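A forecaster was given the structures, the bonds that change, the level and the medium, and none of the calculation's numbers. The step as drawn is `C/[N:5]=[CH:3]/[O:2][c:9]1ncc(C2CC2)cn1>>C[N:5]([CH:3]=[O:2])[c:9]1ncc(C2CC2)cn1`. The step drawn here, read from left to right, is a Chapman rearrangement.

On the left a pyrimidine ring carries a cyclopropyl group on its far side, and its carbon C9, which stands between the two ring nitrogens, is bonded to O2. O2 is bonded to C3, and C3 is doubly bonded to N5, which bears a methyl group. On the right N5 is bonded to the ring at C9 and still bears the methyl group, while C3 holds O2 as a carbonyl oxygen. Read off the drawing, C9-N5 forms, C9-O2 breaks, O2-C3 rises to a double bond and C3-N5 drops to a single bond. What the drawing leaves open is the height of the barrier, the lengths of the two changing bonds at the transition state, and the place of that transition state along the path.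

The forecaster reasoned that N5 would attack C9 as the C9-O2 bond left, with nucleophile and leaving group held on one small fragment. It thought that N5, C3, O2 and C9 would be forced into a tight cyclic arrangement. That arrangement, and the twist needed to bring the nitrogen lone pair onto the ring, were expected to be the main source of the barrier. The forecaster argued that C9 would accept attack readily between its two ring nitrogens, and that this should ease the climb. It also reasoned that O2 would leave well because it would end up as a carbonyl oxygen. The forecaster judged that heating should bring the barrier within reach. Making and breaking at C9 were thought to have to happen together. The forecaster expected the two partial bonds to be alike and well stretched, with the forming C9-N5 somewhat longer than the breaking C9-O2. It concluded that the transition state should sit roughly midway along the path.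

Turning to the calculation, here the level is PBE0-D3(BJ)/def2-TZVP//B3LYP-D3(BJ)/def2-SVP in the gas phase, energies are told in electronic energy and a barrier is measured from the minimum at the reactant end of the path, save where something else is named. The two ends of the step are separated by a -17.9 kcal/mol reaction energy between the minima at the two ends of the path, in electronic energy at PBE0-D3(BJ)/def2-TZVP//B3LYP-D3(BJ)/def2-SVP in the gas phase. On the climb itself, level after level on the same structures (the saddle point and the minima on both sides, from B3LYP-D3(BJ)/def2-SVP), the barrier in electronic energy above the minimum at the reactant end of the path in the gas phase reads 35.6 kcal/mol at B3LYP-D3(BJ)/def2-SVP, 36.8 kcal/mol at B3LYP/6-31G(d), 36.4 kcal/mol at B3LYP-D3(BJ)/def2-TZVP, 37.0 kcal/mol at ωB97X-D/def2-TZVP and 34.4 kcal/mol at PBE0-D3(BJ)/def2-TZVP. The blind forecast of 30.0 kcal/mol for the barrier in electronic energy above the minimum at the reactant end of the path at PBE0-D3(BJ)/def2-TZVP//B3LYP-D3(BJ)/def2-SVP in the gas phase turned out 4.4 kcal/mol too low.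

The saddle point has a single imaginary frequency of 530i cm-1. Along that mode, C9-N5 makes up 46% of the stretching of the two forming and breaking bonds in the imaginary mode, and C9-O2 makes up 54% of the stretching of the two forming and breaking bonds in the imaginary mode.

The product carries C9-N5 measuring 1.40 Å at the product end of the path, and the transition state has C9-N5 measuring 1.80 Å at the transition state. The forecast of 1.95 Å for C9-N5 turned out 0.15 Å too long, which counts as a hit. On the oxygen side, the reactant carries C9-O2 measuring 1.38 Å at the reactant end of the path, and the transition state has C9-O2 measuring 1.67 Å at the transition state. The forecast of 1.85 Å for C9-O2 turned out 0.18 Å too long.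

Next comes the electron count at the two atoms that end up apart from or joined to the ring. By bond order is meant the Wiberg bond order in the IAO basis, by charge the IAO charge, at B3LYP-D3(BJ)/def2-SVP. The reactant has N5 with a charge of -0.32 e at the reactant end of the path, and the transition state has N5 with a charge of -0.21 e at the transition state. At the oxygen, the reactant has O2 with a charge of -0.31 e at the reactant end of the path, and the transition state has O2 with a charge of -0.37 e at the transition state.

The bonds at the ring carbon come next, and the transition state shows C9-N5 with a bond order of 0.51 and C9-O2 with a bond order of 0.57. The two bonds at C3 appear in the same structure, with O2-C3 with a bond order of 1.29 and C3-N5 with a bond order of 1.60. C9-N5 has made 47% of its change in bond order, and C9-O2 has made 40% of its change in bond order. On average the two forming and breaking bonds stand at 43% of their change in bond order. The blind forecast that the transition state would be central holds: this is a central transition state.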